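Note to self: start with what sits on the reacting atoms in `CO[C:6](=[CH2:7])[CH-:8][N+:9]#[C:2]c1ccc(C(C)=O)cc1>>CO[C:6]1=[CH:8][N:9]=[C:2](c2ccc(C(C)=O)cc2)[CH2:7]1`. As drawn, from left to right, this step is a 1,5-electrocyclisation of a C-vinyl nitrile ylide. C2 carries a phenyl ring directly, and that ring has an acetyl group at the para position. C2 is also triple-bonded to N9, which has the formal positive charge. On the far side of N9 stands C8, with one hydrogen and the formal negative charge. The charges are on neighbouring atoms, and the reactant is neutral overall. C8 is joined to C6, and C6 has a methoxy group through its oxygen. C6 is double-bonded to C7, a methylene carbon with two hydrogens and no other substituent. Written as a chain, the five atoms run C2, N9, C8, C6, C7, with the aryl-bearing carbon at one end and the methylene carbon at the other. Those two ends are the atoms that bond to each other. C2-C7 forms and closes a five-membered ring made of C2, N9, C8, C6 and C7. C6-C7 drops to a single bond. C8-C6 rises to a double bond. C2-N9 drops to a double bond. What is new in the product is a neutral ring in which C7 is a methylene group between C2 and C6, C2 is an imine carbon, and the methoxy-bearing C6 is an enol ether carbon double-bonded to C8.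

Counted from the reactant at its lowest located minimum: electronic energies, gas phase, geometries from B3LYP-D3(BJ)/def2-SVP throughout. This step's barrier reads 13.8 kcal/mol at B3LYP/def2-SVP and 12.0 kcal/mol at B3LYP-D3(BJ)/def2-SVP, a move by -1.8 kcal/mol. The moves of 145 steps computed alike in its class have the median -1.1 kcal/mol; eight of ten are found in the span from -2.5 kcal/mol to -0.3 kcal/mol: this step lies inside that span. The class's median move, -1.1 kcal/mol, is smaller than the allowance, so it is the allowance that counts; take what B3LYP/def2-SVP gives for the barrier of a next step computed alike, add the class's median, and the result estimates the B3LYP-D3(BJ)/def2-SVP barrier within an allowance of 1.4 kcal/mol: in the class itself that held for eight of ten or more of the steps. Left as they are, this step's two barriers are 1.8 kcal/mol apart; after the median is added the sum, 12.7 kcal/mol, stands 0.7 kcal/mol away, within the allowance. This step does not belong to the 145 steps counted.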